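Let us put the step on the board and read it from left to right: `CC(=O)c1cc[c:1]([N:3]=[N+:2]=[N-:9])[n:6]c1>>CC(=O)c1cc[c:1]2[n:3][n:2][n:9][n:6]2c1`. The bond we have to make is N6-N9: it forms between the ring nitrogen N6 and the end nitrogen N9 of the azide group. Nothing has to break outright as drawn. C1-N3 and N2-N9 are the other two bonds whose computed orders change. The acetyl group appears unchanged on both sides. On the right, the six-membered ring carries a fused five-membered ring with four nitrogens in it.

As drawn, from left to right, this step is an azide-tetrazole ring closure.

How high is the saddle point between these two structures? If two of us quote different barriers for this one saddle point, which quantities are we quoting? Does the number move as we go from one kind of energy to the next, and from where do we count?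

Let us fix our convention: barriers are counted from the reactant at its lowest located minimum; unless something else is named they are given in electronic energy, in the gas phase, at ωB97M-V/def2-TZVP//B3LYP-D3(BJ)/def2-SVP. For the bare electronic energy, the calculation places the saddle point at a 20.3 kcal/mol barrier in electronic energy above the reactant at its lowest located minimum at ωB97M-V/def2-TZVP//B3LYP-D3(BJ)/def2-SVP in the gas phase.

Now we take in the zero-point energy, and we stand at a 19.7 kcal/mol barrier in electronic energy with zero-point energy above the reactant at its lowest located minimum at ωB97M-V/def2-TZVP//B3LYP-D3(BJ)/def2-SVP in the gas phase. Going from electronic energy to electronic energy with zero-point energy at B3LYP-D3(BJ)/def2-SVP in the gas phase moves the barrier, counted from the reactant at its lowest located minimum, by 0.6 kcal/mol, which counts as about the same.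

The enthalpy of activation is the difference in enthalpy between the saddle point and the reactant, with the vibrational and thermal terms of both included. For this step we write down a 19.1 kcal/mol barrier in enthalpy above the reactant at its lowest located minimum at ωB97M-V/def2-TZVP//B3LYP-D3(BJ)/def2-SVP in the gas phase. Going from electronic energy to enthalpy at B3LYP-D3(BJ)/def2-SVP in the gas phase lowers the barrier, counted from the reactant at its lowest located minimum, by 1.2 kcal/mol.

Next on the board comes free energy, where we find a 20.6 kcal/mol barrier in free energy (harmonic, 1 atm) above the reactant at its lowest located minimum at ωB97M-V/def2-TZVP//B3LYP-D3(BJ)/def2-SVP in the gas phase. Going from electronic energy to free energy (harmonic, 1 atm) at B3LYP-D3(BJ)/def2-SVP in the gas phase moves the barrier, counted from the reactant at its lowest located minimum, by 0.3 kcal/mol, which counts as about the same. Changing the standard state, we write a 20.6 kcal/mol barrier in free energy (harmonic, 1 M) above the reactant at its lowest located minimum at ωB97M-V/def2-TZVP//B3LYP-D3(BJ)/def2-SVP in the gas phase.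

What happens when we treat the low modes differently? The calculation arrives at a 20.4 kcal/mol barrier in free energy (low modes after Grimme, 1 atm) above the reactant at its lowest located minimum at ωB97M-V/def2-TZVP//B3LYP-D3(BJ)/def2-SVP in the gas phase. Going from electronic energy to free energy (low modes after Grimme, 1 atm) at B3LYP-D3(BJ)/def2-SVP in the gas phase moves the barrier, counted from the reactant at its lowest located minimum, by 0.1 kcal/mol, which counts as about the same. With the other standard state, the entry is a 20.4 kcal/mol barrier in free energy (low modes after Grimme, 1 M) above the reactant at its lowest located minimum at ωB97M-V/def2-TZVP//B3LYP-D3(BJ)/def2-SVP in the gas phase.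

Now the starting point of the count. The drawing shows one molecule on the left. The minimum at the reactant end of the path is a starting point of its own, and from there we count a 20.3 kcal/mol barrier in electronic energy above the minimum at the reactant end of the path at ωB97M-V/def2-TZVP//B3LYP-D3(BJ)/def2-SVP in the gas phase.

Where does the step lead? We find a 2.4 kcal/mol reaction energy in electronic energy between the minima at the two ends of the path at B3LYP-D3(BJ)/def2-SVP in the gas phase. We also find a -3.4 kcal/mol reaction energy in electronic energy between the minima at the two ends of the path at ωB97M-V/def2-TZVP//B3LYP-D3(BJ)/def2-SVP in the gas phase.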